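Let us put the step on the board: `COC[NH2+:5][BH3-:9].C[C:1](C)=[N:2]CC#N>>COC[NH:5][BH2:9].C[CH:1](C)[NH:2]CC#N`. On the left, N5 carries a methoxymethyl group and two hydrogens, one of them H5, and it bears the formal positive charge. B9 is bonded to N5, carries three hydrogens, one of them H9, and bears the formal negative charge. In the other molecule, C1 carries two methyl groups, N2 carries a cyanomethyl group, and a double bond joins C1 to N2.

The step drawn here, read from left to right, is a transfer of two hydrogens from an amine borane to an imine.

Let us read the two sides against each other. The hydrogen on nitrogen goes to nitrogen, and the hydrogen on boron goes to carbon. H5-N2 forms and H9-C1 forms, H5-N5 breaks and B9-H9 breaks, and C1-N2 drops to a single bond.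

There is one saddle point to think about here. How high is it? And when somebody quotes "the barrier" of this saddle point, which number do they mean, and how far apart do the candidates lie?

Let us fix the convention: what follows is electronic energy at ωB97M-V/def2-TZVP on geometries from B3LYP-D3(BJ)/def2-SVP in the gas phase, with each barrier counted from the separated molecules, wherever nothing else is named. The calculation gives this saddle point a 13.3 kcal/mol barrier at ωB97M-V/def2-TZVP//B3LYP-D3(BJ)/def2-SVP in the gas phase, in electronic energy, above the separated molecules.

Now we go through the kinds of energy, one at a time. Zero-point energy comes in next, and with it we have a 12.3 kcal/mol barrier at ωB97M-V/def2-TZVP//B3LYP-D3(BJ)/def2-SVP in the gas phase, in electronic energy with zero-point energy, above the separated molecules.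

The enthalpy of activation is the enthalpy of the transition state minus the enthalpy of the reactants, with zero-point and thermal energy counted in on both sides. For this step the computed value is an 11.2 kcal/mol barrier at ωB97M-V/def2-TZVP//B3LYP-D3(BJ)/def2-SVP in the gas phase, in enthalpy, above the separated molecules. At B3LYP-D3(BJ)/def2-SVP in the gas phase, enthalpy in place of electronic energy lowers the barrier, counted from the separated molecules, by 2.1 kcal/mol.

What happens in free energy? Here we arrive at a 26.2 kcal/mol barrier at ωB97M-V/def2-TZVP//B3LYP-D3(BJ)/def2-SVP in the gas phase, in free energy (harmonic, 1 atm), above the separated molecules. At B3LYP-D3(BJ)/def2-SVP in the gas phase, free energy (harmonic, 1 atm) in place of electronic energy raises the barrier, counted from the separated molecules, by 12.9 kcal/mol.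

How much hangs on the treatment of the low modes? With those modes redone, the calculation has a 26.5 kcal/mol barrier at ωB97M-V/def2-TZVP//B3LYP-D3(BJ)/def2-SVP in the gas phase, in free energy (low modes after Grimme, 1 atm), above the separated molecules.

And how much hangs on the standard state? Going back to the harmonic treatment, we write a 24.3 kcal/mol barrier at ωB97M-V/def2-TZVP//B3LYP-D3(BJ)/def2-SVP in the gas phase, in free energy (harmonic, 1 M), above the separated molecules. The treated low modes at that standard state give a 24.6 kcal/mol barrier at ωB97M-V/def2-TZVP//B3LYP-D3(BJ)/def2-SVP in the gas phase, in free energy (low modes after Grimme, 1 M), above the separated molecules. At B3LYP-D3(BJ)/def2-SVP in the gas phase, free energy (low modes after Grimme, 1 M) in place of electronic energy raises the barrier, counted from the separated molecules, by 11.3 kcal/mol.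

Where does the step lead? The step has a reaction energy of -26.8 kcal/mol at ωB97M-V/def2-TZVP//B3LYP-D3(BJ)/def2-SVP in the gas phase, in electronic energy, between the minima at the two ends of the path. The same path shows a reaction energy of -25.6 kcal/mol at B3LYP-D3(BJ)/def2-SVP in the gas phase, in electronic energy, between the minima at the two ends of the path.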